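Start from the drawings and take each claim on its evidence: `CC(C)(N)[N:4]=[C:7]=O.C=[CH2:8]>>C=[CH:8][C:7](=O)[NH:4]C(C)(C)N` is the first reaction, and `N=[C:3](N)[NH2:2].C/[CH:6]=[CH:10]/C>>[H]/N=[C:3](/N)[CH:6](C)[CH:10](C)[NH2:2]` is the second reaction. Between the isocyanate that takes up a carbon-hydrogen bond of ethene and the guanidine whose carbon-nitrogen bond takes up a butene, which has the higher barrier, and what becomes of the gap between the two on the way from electronic energy to free energy?

Begin with the first reaction and read its left side atom by atom. The isocyanate `CC(C)(N)[N:4]=[C:7]=O` carries its isocyanate group on a carbon that also bears two methyl groups and an amino group. In that group N4 is doubly bonded to C7, and C7 is doubly bonded to an oxygen atom. Opposite it stands ethene, `C=[CH2:8]`, with H8 on C8. Read across the arrow to `C=[CH:8][C:7](=O)[NH:4]C(C)(C)N`. Here C7-C8 forms, N4-H8 forms and C8-H8 breaks, and N4-C7 drops to a single bond. Count the atoms to check the claim: H8 has moved from carbon to nitrogen, and nothing has gone missing. What stands at the end and was absent at the start is an amide. C7 keeps its oxygen, holds N4 by a single bond and carries the vinyl group built around C8. Check the nitrogen as well: N4 stays bonded to the carbon with the two methyl groups and the amino group, and that carbon comes through untouched. The other carbon of ethene keeps its double bond to C8.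

Turn to the second reaction. The guanidine `N=[C:3](N)[NH2:2]` has a carbon, C3, with three nitrogens on it: an imine nitrogen joined by a double bond, a plain amino group, and the amino nitrogen N2. The butene `C/[CH:6]=[CH:10]/C` has a double bond between C6 and C10, and each of these carbons bears a methyl group. On the right stands `[H]/N=[C:3](/N)[CH:6](C)[CH:10](C)[NH2:2]`. Here C6-C3 forms, C10-N2 forms and C3-N2 breaks, and C10-C6 drops to a single bond. The two alkene carbons end up between C3 and N2, two atoms that the left side shows joined directly. What is new at the end is an open chain in which C3 is bonded to C6, C6 to C10 and C10 to N2. Check the imine too: its nitrogen stays doubly bonded to C3 on both sides, and the other amino group stays on C3, which leaves an amidine group at one end of the chain. N2 keeps both of its hydrogens.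

Now lay the two drawings side by side and count. In each drawing two bonds form, one breaks and one drops to a single bond. Each reaction has its reacting atoms in a ring of four atoms at the transition state. In the reaction of the isocyanate those atoms are N4, C7, C8 and H8. In the reaction of the guanidine they are C3, N2, C10 and C6. The bond that breaks joins carbon to hydrogen in the one drawing and carbon to nitrogen in the other. Ethene ends with a double bond still in place, and the butene ends with none.

On the tie between the isocyanate on ethene and the guanidine on the butene, one or more of the bonds that form or break in the first reaction end at a hydrogen atom, in the second reaction none does; both start from two molecules and end as one; the two are paired because their electronic barriers lie within 5.0 kcal/mol, their heavy atoms within three, they share no molecule and are not of one class.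

Back to the drawings, to see where the hydrogens sit. In the first reaction they stand on the two methyl groups and the amino group of the isocyanate and on the carbons of ethene. In the second reaction they stand on the three nitrogens of the guanidine and on the methyl groups and alkene carbons of the butene.

Each barrier is counted from the separated molecules; all stand at ωB97M-V/def2-TZVP on geometries from B3LYP-D3(BJ)/def2-SVP in the gas phase. Temperature 298.15 K; zero-point and thermal terms from a frequency calculation at B3LYP-D3(BJ)/def2-SVP.

From electronic energy to free energy, the first reaction's barrier in kcal/mol reads 61.8 (electronic energy), 60.3 (zero-point energy added), 59.5 (enthalpy), 71.8 (free energy, harmonic, 1 atm), 69.8 (free energy, low modes after Grimme, 1 M).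

The second reaction's barrier in kcal/mol: electronic energy 64.8; with zero-point energy 65.3; enthalpy 64.6; free energy (harmonic, 1 atm) 77.3; free energy (low modes after Grimme, 1 M) 75.7.

From 1 atm to 1 M both free-energy barriers fall by 1.9 kcal/mol at 298.15 K (RT ln 24.46): in each reaction two molecules become one saddle point. Apart from the standard state, the last step moves the first reaction's barrier by about -0.2 and the second's by about +0.3 kcal/mol: the low modes' treatment after Grimme.

In electronic energy the second reaction's barrier is the higher by 3.0 kcal/mol, in free energy (low modes after Grimme, 1 M) by 5.9 kcal/mol: the gap has grown by 2.9 kcal/mol. Zero-point energy changes the first reaction's barrier less the second's by -2.0, the step to enthalpy by -0.1, the step to free energy by -0.4 and the last step by -0.4 kcal/mol; a plus raises the first reaction's barrier against the second's. The largest of the four parts is that of zero-point energy; that step leads in 57 of every 100 pairs of this kind (a hydrogen at the changing bonds in one reaction alone; both from two molecules to one) chosen as this one is, computed alike, in which one step leads at all. With zero-point energy the first reaction's barrier changes by -1.5 and the second reaction's by +0.5 kcal/mol: the lower step is the first reaction's.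

C8-H8 sits on ethene, and it breaks at the carbon that ends joined to C7. The drawings show twelve bonds to hydrogen at the start of the first reaction and thirteen at the start of the second. Above 2,500 cm-1 the first reaction has twelve modes in the two separate molecules and eleven at the saddle point, the second thirteen and thirteen; in both the first count equals the number of bonds to hydrogen atoms; in the first reaction one bond to hydrogen breaks, C8-H8, and one such mode is missing at the saddle point; in the second reaction none breaks and none is missing. Of the two zero-point steps the modes above 2,500 cm-1 give -4.7 in the first reaction and -0.7 kcal/mol in the second, the lower in the first reaction; all other modes together give +3.2 in the first and +1.2 kcal/mol in the second. In this pair, as in 67 of 100 of its kind, the lower zero-point step is that of the reaction with a hydrogen among the atoms whose bonds form or break; here every pair of the kind is counted, whichever step leads, and only the two zero-point steps are compared. The modes above 2,500 cm-1 are the stretches of the bonds to hydrogen; in the first reaction the hydrogen whose bond breaks has no such stretch at the saddle point, and that stretch's zero-point energy comes off the barrier; of the gap of 4.0 kcal/mol that the modes above 2,500 cm-1 put between the two zero-point steps, all other modes together close 2.0 kcal/mol again.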